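The question is which bonds change between the labelled atoms in `O=[C:9]([CH:7]=[N+:8]=[N-:2])[CH2:1]Cc1ccccc1>>[N:2]#[N:8].O=[C:9]=[CH:7][CH2:1]Cc1ccccc1`, and what sits at those atoms. The left side is a single molecule, the diazo ketone `[N-:2]=[N+:8]=[CH:7][C:9](=O)[CH2:1]Cc1ccccc1`: its carbonyl carbon C9 stands between the diazo carbon C7 and the methylene carbon C1, and C1 carries a benzyl group. As drawn, from left to right, this step is a Wolff rearrangement.

C7 bears one hydrogen and the diazo unit, in which N8 has the formal positive charge and the terminal N2 has the formal negative charge. The right side holds two molecules, and neither has a formal charge as drawn. One is dinitrogen, `[N:2]#[N:8]`, made up of N8 and N2. The other is the ketene `O=[C:9]=[CH:7][CH2:1]Cc1ccccc1`, whose carbon C9 is drawn with two double bonds, one to the oxygen and one to C7.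

On the product side, C1-C7 is the one new bond. C1-C9 breaks, and C7-N8 breaks as well. The methylene carbon C1, with its benzyl group, has changed its partner from C9 to C7. At C7, that new partner stands in the place of N8. C9 receives no new atom in the place of C1. C9-C7 rises to a double bond. N8-N2, drawn double on the left, is drawn triple on the right.

The class is one in which one molecule becomes two; a single level serves throughout, B3LYP-D3(BJ)/def2-SVP in the gas phase, for geometries and harmonic frequencies too; for both reaction energies the reactant side's energy is taken off the product side's: a difference between the separate, relaxed molecules of the two sides; free energies are for ideal gases at 298.15 K, each species at 1 atm. This step's reaction energy is -20.9 kcal/mol in electronic energy and -33.3 kcal/mol in free energy: a correction of -12.4 kcal/mol. -10.5 kcal/mol is the entropy term by itself: splitting one molecule into two trades vibration for translation and rotation; zero-point energy and thermal enthalpy make up the other -1.9 kcal/mol of the correction. For the 8,144 computed steps of whatever class in which one molecule becomes two, the largest with 24 non-hydrogen atoms, the correction has a median of -15.1 kcal/mol, and four in five lie between -17.1 kcal/mol and -13.3 kcal/mol; for a step whose class is not counted, that gives: electronic reaction energy less 15.1 kcal/mol, margin 2.0 kcal/mol. The margin is too narrow for some kinds of splitting, though, which take off about 18 kcal/mol. In this class by itself 110 steps are counted: a median correction of -12.7 kcal/mol, with four in five from -13.3 kcal/mol to -12.1 kcal/mol; this step's own correction lies inside that range. With the class known, take 12.7 kcal/mol off a further step's electronic reaction energy to get the one in free energy, with a margin of 0.6 kcal/mol, as far as that range reaches from the median; it is the correction's spread that the margin measures: how accurate the reaction energy is at this level is another matter. On this step, by the count of molecules alone, -20.9 kcal/mol less 15.1 kcal/mol gives -36.0 kcal/mol, 2.7 kcal/mol from the computed -33.3 kcal/mol: outside the count's margin of 2.0 kcal/mol. By the class's rule the estimate is -20.9 kcal/mol less 12.7 kcal/mol, or -33.6 kcal/mol: a gap of 0.3 kcal/mol to the computed -33.3 kcal/mol, inside that rule's margin of 0.6 kcal/mol; the nearer estimate is the class's. B3LYP-D3(BJ)/def2-SVP puts this step's electronic reaction energy too high: on the same geometries ωB97M-V/def2-TZVP gives -32.1 kcal/mol.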